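On the left of `C[C:3](CC(F)(F)F)=[O+:4][BH3-:6]>>C[C@@H:3](CC(F)(F)F)[O:4][BH2:6]`, C3 carries a methyl group and a trifluoroethyl group and is double-bonded to O4. O4 bears a formal positive charge and is bonded to B6, which bears a formal negative charge and three hydrogens, among them H6.

The step drawn here, read from left to right, is a hydride shift from boron to carbon in the Lewis adduct of a borane and a carbonyl compound.

What has to change in the drawing? H6-C3 forms and B6-H6 breaks, and C3-O4 drops to a single bond. On the right, C3 holds four different groups: the methyl group, the trifluoroethyl group, the former H6 and O4. B6 stays bonded to O4 and keeps two hydrogens.

What should these groups do to the climb? The forecaster reasoned that the trifluoroethyl group would pull electrons away and make C3 more electrophilic. It reasoned that this should help the migrating hydride arrive and lower the barrier a little. The forecaster expected the tight ring crossed by H6 to push the other way. It concluded that the barrier would come from the balance of these two effects.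

For the saddle point a yardstick comes in: the charges are IAO charges and the bond orders are of Wiberg's kind, in the IAO basis, at B3LYP-D3(BJ)/def2-SVP.

What should the moving hydrogen's surroundings look like there? The forecaster expected B6-H6 to be stretched beyond its normal length and H6-C3 to be still long. It reasoned that a stretch of an existing bond would cost proportionally more order than a long incipient contact would provide. The forecaster concluded that B6-H6 would be the bond further along.

How far apart are the atoms at the saddle point? The optimised structure has lengths of 2.16 Å for H6-C3 and 1.23 Å for B6-H6 at the transition state. The reacting hydrogen starts from B6-H6 at 1.23 Å at the reactant end of the path and ends in H6-C3 at 1.10 Å at the product end of the path. On the breaking bond, the blind forecast of 1.34 Å for B6-H6 at the transition state is 0.11 Å longer than the calculated value. The forecast of 1.48 Å for H6-C3 is 0.68 Å shorter than the calculated value.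

How far has each bond come by then? H6-C3 stands at 2% of its change in bond order, and B6-H6 stands at 4% of its change in bond order. The two forming and breaking bonds have made 3% of their change in bond order on average, and the saddle point is early. On the sequence of the two, the blind forecast that B6-H6 would be further along than H6-C3 at the transition state does not hold: B6-H6 and H6-C3 are about equally far along at the transition state. Around O4, the saddle point has C3-O4 with a bond order of 1.55 at the transition state and B6-O4 with a bond order of 0.45. The path runs in one stage.

How high is that point? Barriers are counted from the reactant at its lowest located minimum; unless something else is named they are given in electronic energy, in the gas phase, at B3LYP-D3(BJ)/def2-TZVP//B3LYP-D3(BJ)/def2-SVP. For this step the calculation arrives at a barrier in electronic energy above the reactant at its lowest located minimum at B3LYP-D3(BJ)/def2-TZVP//B3LYP-D3(BJ)/def2-SVP in the gas phase that comes to 15.4 kcal/mol. The blind forecast of 17.0 kcal/mol for the barrier in electronic energy above the reactant at its lowest located minimum at B3LYP-D3(BJ)/def2-TZVP//B3LYP-D3(BJ)/def2-SVP in the gas phase lies 1.6 kcal/mol over the calculated value and counts as a hit.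

Where does the step end? The calculation closes it with a -34.9 kcal/mol reaction energy in electronic energy between the separate, relaxed molecules of the two sides at B3LYP-D3(BJ)/def2-TZVP//B3LYP-D3(BJ)/def2-SVP in the gas phase.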